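Start with what you can read off the drawing. In the ketene `C[CH:7]=[C:2]=O` a methyl group and a hydrogen sit on C7, and C7 is double-bonded to C2, the central carbon, which carries the ketene oxygen. In the aldehyde `[O:1]=[CH:4]C(F)(F)F` a trifluoromethyl group and a hydrogen sit on C4, and C4 is double-bonded to O1. So the reacting atoms have a methyl group on one side and a trifluoromethyl group on the other. What must happen to reach `C[C@@H:7]1[C:2](=O)[O:1][C@H:4]1C(F)(F)F`? That product holds a four-membered ring. Walk round it and you meet C7, C2, O1 and C4. Two bonds form, C7-C4 and C2-O1. C7-C2 drops to a single bond, and C4-O1 drops to a single bond.

What would you expect from these structures? The central carbon C2 should be strongly electrophilic, and C7 should be enolate-like and nucleophilic. The forecaster reasoned that O1 would be the natural nucleophile of its partner, and that the trifluoromethyl group would make C4 a strong electrophile. The path should then begin with O1 leaning toward C2 and pushing electron density toward C7. Only once that charge had gathered should C7 close on C4. The forecaster concluded that C2-O1 would change before C7-C4. It pictured the ring closure at C7-C4 as a distinct phase behind the saddle point, which would make a path of two stages. The saddle point should sit midway, neither reactant-like nor product-like. The forecaster argued that the electron-poor aldehyde and the methyl group on C7 would both ease the barrier, and it guessed a value for it.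

Now follow the reaction along its path. Energies are given in electronic energy at B3LYP-D3(BJ)/def2-SVP in the gas phase, unless something else is named, and a barrier is counted from the complex of the two partners. By bond order is meant the Wiberg bond order in the IAO basis, by charge the IAO charge.

Where do the atoms stand on the climb? Keep your eye on the distance between C7 and C4 and the distance between C2 and O1. 24% into the stretch of the path in which the bonds change, the electronic energy at B3LYP-D3(BJ)/def2-SVP in the gas phase stands at 17.0 kcal/mol above the complex of the two partners; C7-C4 is 2.20 Å long (bond order 0.22), C2-O1 is 2.31 Å long (0.09).

Where does the saddle point lie? The transition state comes at 40% of the stretch of the path in which the bonds change. The blind forecast that the transition state would be central does not hold: judged by how far the bond changes have come, the transition state is early.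

How high is it? The calculation puts the climb at a 21.6 kcal/mol barrier in electronic energy above the complex of the two partners at B3LYP-D3(BJ)/def2-SVP in the gas phase. Beside it stands a 21.7 kcal/mol barrier in electronic energy above the complex of the two partners at ωB97M-V/def2-TZVP//B3LYP-D3(BJ)/def2-SVP in the gas phase. As for the height, the blind forecast of 22.0 kcal/mol for the barrier in electronic energy above the complex of the two partners at B3LYP-D3(BJ)/def2-SVP in the gas phase was 0.4 kcal/mol too high, which counts as a hit.

Now go past the saddle point and look again at the same two distances. 75% into the stretch of the path in which the bonds change, the electronic energy at B3LYP-D3(BJ)/def2-SVP in the gas phase stands at 5.3 kcal/mol below the complex of the two partners; C7-C4 is 1.67 Å long (bond order 0.87), C2-O1 is 1.63 Å long (0.74).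

What about each new bond taken on its own? C7-C4 is half changed at 44% of the stretch of the path in which the bonds change. In the same stretch, C2-O1 is half changed at 58% of that stretch. Turning to the sequence of these changes, the blind forecast that C2-O1 would change before C7-C4 along the path has the numbers leaning against it: they put C7-C4 ahead, though not by enough on every measure for a firm call.

And the shape of the path as a whole? The forecast that the path would run in two stages does not hold: the path runs in one stage.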